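Student: What does it take for this amine to react with chloromethane?

Tutor: Let me sharpen that: where does the methyl carbon sit between nitrogen and chlorine at the transition state, and how high is the barrier to reach it? Take the drawing as our guide: `c1ccccc1[C@@H](CC)[N:4]1C[C@H](Oc2cccc3ccc(nc32)N)CC1.[CH3:7][Cl:2]>>CC[C@H](c1ccccc1)[N@+:4]1([CH3:7])CC[C@@H](Oc2cccc3ccc(N)nc23)C1.[Cl-:2]`

In kind, the step is an SN2 attack on an alkyl halide by a tertiary amine.

Read the left side slowly. The substrate holds three nitrogen atoms: N4, a ring nitrogen in the fused two-ring system, and the nitrogen of the amino group on that system. Only N4 gains a bond in this drawing. The saturated ring of the substrate has five atoms. N4 is a member of that ring and also carries a carbon that bears a phenyl ring and an ethyl group. An ether oxygen on the ring links it to the fused system. In the chloromethane, C7 carries three hydrogens and the chlorine Cl2.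

Two bonds change: N4-C7 forms and C7-Cl2 breaks. On the right, N4 carries four carbons and a formal positive charge, and Cl2 stands alone as chloride.

So the questions are these. How long are the two bonds at the transition state? How far has each one changed? Which partner gives electrons?

Begin with the bond lengths. The chloromethane has C7-Cl2 measuring 1.80 Å at the reactant end of the path. The saddle point shows 2.00 Å for N4-C7 and 2.32 Å for C7-Cl2 in the transition state. The product has N4-C7 at 1.50 Å at the product end.

Lengths alone leave the second question open, and here a definition helps: GFN2-xTB yielded both the charges and the Wiberg bond orders. The saddle point carries N4-C7 with a bond order of 0.39 in the transition state, beside C7-Cl2 with a bond order of 0.51.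

Now the electrons. The substrate has given up charge at the saddle point, and the chloromethane has taken up charge at the transition state.

That leaves your question of cost, and energies need a convention: the measure is gas-phase free energy (298 K, 1 atm, low modes after Grimme), from the complex of the two partners, if nothing else is said. A neural network potential named OrbMol v2 provided both geometries and energies. For this step the calculation arrives at a barrier of 28.3 kcal/mol. The barrier is that of one starting conformer. The potential was trained to match ωB97M-V with def2-TZVPD.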